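`C[N+:7](=[CH2:8])[N-:1]C(=O)C(F)(F)F.COB(OC)[C:6]#[CH:5]>>COB(OC)[C:6]1=[CH:5][N:1](C(=O)C(F)(F)F)[N:7](C)[CH2:8]1`

`C[N+:7](=[CH2:8])[N-:1]C(=O)C(F)(F)F.Fc1ccc([C:6]#[CH:5])cc1>>C[N:7]1[CH2:8][C:6](c2ccc(F)cc2)=[CH:5][N:1]1C(=O)C(F)(F)F`

The pair shown is made of two reactions of a single class: each time, from left to right as drawn, a 1,3-dipolar cycloaddition of an azomethine imine to an alkyne.

The dimethoxyboryl member and the 4-fluorophenyl member share one left-hand partner, the azomethine imine, whose N7 carries a methyl group and a formal positive charge and is double-bonded to the methylene carbon C8, and whose N1 carries the trifluoroacetyl group and a formal negative charge. The other left-hand partner in each member is a terminal alkyne, with C5 as the hydrogen-bearing end of the triple bond and C6 as the substituted end. The right-hand side of each member is one molecule, a neutral five-membered ring of N1, N7, C8, C6 and C5. In both members the new bonds are C8-C6 and N1-C5. C8-N7 drops to a single bond. C6-C5, a triple bond on the left-hand side, is a ring double bond on the right-hand side, and the formal charges on N7 and N1 are gone. The one group that is changed sits on C6, an atom whose bonds change, on each side. In the dimethoxyboryl member it is a boron atom with two methoxy groups, bonded directly to C6. In the 4-fluorophenyl member it is a benzene ring bonded to C6 through one ring carbon, with its fluorine on the opposite ring carbon, further off. On the right-hand side the group is on the new ring at C6, next to C8 and C5.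

For both members the reaction energy is taken between the separate, relaxed molecules of the two sides, right-hand side less left-hand side; lower means further towards the negative; at 1.0 kcal/mol or less apart, two reaction energies are too close to call; reactants and products keep the structures optimised at B3LYP-D3(BJ)/def2-SVP, where their harmonic frequencies are computed as well; neither the level nor the medium changes: each number is a reaction energy at B3LYP-D3(BJ)/def2-SVP in the gas phase; in the free energies the temperature is 298.15 K and each molecule is an ideal gas at 1 atm; where two molecules become one, the free motion of two is traded for vibration in one, and the entropy so lost puts the reaction energy in free energy above the electronic one.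

The dimethoxyboryl member's reaction energy in electronic energy amounts to -58.7 kcal/mol, the 4-fluorophenyl member's to -61.4 kcal/mol, so that the 4-fluorophenyl member lies 2.7 kcal/mol lower.

In free energy the reaction energy of the dimethoxyboryl member is -40.0 kcal/mol and that of the 4-fluorophenyl member -43.5 kcal/mol: the 4-fluorophenyl member is lower in reaction energy by 3.5 kcal/mol.

The difference, the 4-fluorophenyl member's reaction energy less the dimethoxyboryl member's, is what a formal exchange would cost or give: the 4-fluorophenyl member's reaction forwards together with the dimethoxyboryl member's backwards.

The dimethoxyboryl member's reaction energy shifts by +18.7 kcal/mol between electronic energy and free energy; the 4-fluorophenyl member's shifts by +17.9 kcal/mol; the difference reads -2.7 kcal/mol in electronic energy and -3.5 kcal/mol in free energy and so changes by 0.8 kcal/mol.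

From 257 reactions of this class 263 pairs were formed and counted: the median shift of a reaction energy is 18.0 kcal/mol in size, the median change of a difference 0.5 kcal/mol; eight in ten differences change by 1.0 kcal/mol or less; ranking is possible in electronic energy for 197 pairs: in free energy the ranking comes out the same in 194, opposite in none, too close to call in 3; this pair is one of the pairs counted for the class.

If a pair is a new one of this class, the difference in electronic energy serves as the estimate in free energy, to within 1.0 kcal/mol eight times out of ten; the ranking is kept in 194 of 197 ranked pairs; single reaction energies are shifted at least twice as much, 18.0 kcal/mol against 0.5 kcal/mol in the median; what is measured is the change of the kind of energy, not the error of the harmonic treatment.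

This pair: a change of 0.8 kcal/mol in the difference, within the 1.0 kcal/mol that covers eight pairs in ten; in electronic energy as in free energy, the lower reaction energy belongs to the 4-fluorophenyl member.

How often such an estimate holds was counted on some computed cases of the class; for further cases it may hold less often.

With the geometries unchanged, a better level, ωB97M-V/def2-TZVP, gives electronic reaction energies of -55.7 kcal/mol for the dimethoxyboryl member and -58.2 kcal/mol for the 4-fluorophenyl member.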